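Which bonds change in the step `FC(F)(F)[c:5]1[n:7][n:8][n:4](-c2ccccc2Cl)[n:9]1>>FC(F)(F)[C:5]#[N+:9][N-:4]c1ccccc1Cl.[N:7]#[N:8]`, and what barrier does this step have?

The step drawn here, read from left to right, is a loss of dinitrogen from a 2,5-disubstituted tetrazole to a nitrile imine.

C5-N7 and N4-N8 have to break, and no bond has to be made between atoms that are apart in the reactant; C5-N9 and N8-N7 are the two bonds whose order changes. The reactant, `FC(F)(F)[c:5]1[n:7][n:8][n:4](-c2ccccc2Cl)[n:9]1`, is a five-membered ring of one carbon and four nitrogens, which read in ring order as C5, N7, N8, N4, N9. C5 is the sole carbon of the ring and bears the trifluoromethyl group. N4 bears a phenyl ring with chlorine on the carbon next to the point of attachment. N7, N8 and N9 carry no substituent. N9 stands between C5 and N4 on one side of the ring, and the pair N7 and N8 stands between the same two atoms on the other side. The reactant carries no formal charge on any atom as drawn.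

C5-N7 and N4-N8 are the two ring bonds that flank the pair N7 and N8, and with both gone the ring is open. That pair leaves as dinitrogen, `[N:7]#[N:8]`, with N8-N7 drawn as a triple bond. The trifluoromethyl group and the chlorophenyl ring keep all their own bonds on both sides of the arrow. The other product, `FC(F)(F)[C:5]#[N+:9][N-:4]c1ccccc1Cl`, is an open chain. New in it is the triple bond C5-N9, and N9 bears a formal positive charge, while N4 bears a formal negative charge along with its chlorophenyl ring.

The geometries come from B3LYP-D3(BJ)/def2-SVP; the barriers, electronic energies in the gas phase, count from the minimum at the reactant end of the path. At B3LYP-D3(BJ)/def2-SVP this step's barrier is 36.8 kcal/mol, at ωB97M-V/def2-TZVP 46.8 kcal/mol: a move by +10.0 kcal/mol. Of its class 40 steps are computed alike: for them that move has a median of +7.5 kcal/mol, and eight of ten lie between +7.2 kcal/mol and +7.8 kcal/mol: this step lies over the upper end of that span. In eight of ten or more of these steps the class's median, added to the barrier at B3LYP-D3(BJ)/def2-SVP, gave the barrier at ωB97M-V/def2-TZVP to within 0.3 kcal/mol: on a next step of the class computed alike allow for that much. Tried on this step: 44.3 kcal/mol expected, 46.8 kcal/mol found at ωB97M-V/def2-TZVP: off by 2.5 kcal/mol, outside the allowance.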